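`CC[S-:3].C[CH:5](C)[Cl:7]`

Two bonds carry this reaction: S3-C5 forms and C5-Cl7 breaks. The whole change is written `CC[S-:3].C[CH:5](C)[Cl:7]>>CC[S:3][CH:5](C)C.[Cl-:7]`. In the ethanethiolate anion `CC[S-:3]` the formal negative charge stands on S3, which is bonded to one carbon only. In the alkyl chloride `C[CH:5](C)[Cl:7]` the carbon C5 bears two methyl groups, one hydrogen and Cl7. In the thioether `CC[S:3][CH:5](C)C` S3 is bonded to the ethyl group and to C5, and the formal charge has passed to the free chloride `[Cl-]`. C5 has four neighbours on both sides of the equation; one of them is exchanged. No other bond of the two molecules is drawn differently in reactants and products.

The drawn structures leave several things open. How high is the barrier? Where on the path does the transition state lie? Do the two bonds change in one stage or in two? At which point of the path has each of them come halfway?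

Two conventions are needed to follow the path. For the energies, the level is B3LYP-D3(BJ)/ma-def2-SVP (with p functions on hydrogen) in a conductor-like polarizable continuum model of acetonitrile and the energies are given in electronic energy, unless something else is named; a barrier is counted from the complex of the two partners; the geometries were optimised in that medium too. For the bonds, the bond orders are of Wiberg's kind, in the IAO basis.

The walk starts at the reactant end of the path, where the things to look at are the distance from sulfur to the central carbon and the state of the bond to chlorine. In the calculation, at 2% of the stretch of the path in which the bonds change the electronic energy at B3LYP-D3(BJ)/ma-def2-SVP (with p functions on hydrogen) in a conductor-like polarizable continuum model of acetonitrile is 6.2 kcal/mol above the complex of the two partners, with S3-C5 at 3.20 Å (bond order 0.04), C5-Cl7 at 2.01 Å (0.80).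

The next matter is the place of the saddle point. On the computed path the transition state comes at 34% of the stretch of the path in which the bonds change. Judged by how far the bond changes have come, the transition state is early.

Beyond the saddle point the same two distances and bond orders are the quantities to read again, now on the product side of the summit. There, at 51% of the stretch of the path in which the bonds change the electronic energy at B3LYP-D3(BJ)/ma-def2-SVP (with p functions on hydrogen) in a conductor-like polarizable continuum model of acetonitrile is 10.4 kcal/mol above the complex of the two partners, with S3-C5 at 2.68 Å (bond order 0.50), C5-Cl7 at 2.59 Å (0.21).

How is the change spread over the path? As for its shape, along the path the bonds change in one stage. For the new bond, S3-C5 is half changed at 51% of the stretch of the path in which the bonds change. For the bond to the leaving group, C5-Cl7 is half changed at 32% of that stretch.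

There remains the height of the summit itself, which belongs to the level of the geometry like the other energies of the path. The optimised saddle point corresponds to a barrier of 13.2 kcal/mol in electronic energy above the complex of the two partners at B3LYP-D3(BJ)/ma-def2-SVP (with p functions on hydrogen) in a conductor-like polarizable continuum model of acetonitrile. A single-point energy on the same geometries yields a barrier of 19.8 kcal/mol in electronic energy above the complex of the two partners at ωB97M-V/def2-TZVP//B3LYP-D3(BJ)/ma-def2-SVP (with p functions on hydrogen) in a conductor-like polarizable continuum model of acetonitrile.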